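`C[S:5]Cc1c(F)c(F)c(F)c(F)c1F.[CH3:1][Br:7]`

How high is the barrier when this sulfide takes a methyl group from bromomethane, and which of the many numbers should I call the barrier?

Let us begin with the drawing. S5 carries two carbon groups: a plain methyl group, and a methylene group bonded to a benzene ring with five fluorine atoms on it. C1 is the carbon of a methyl group that is bonded to Br7. The step as drawn is `C[S:5]Cc1c(F)c(F)c(F)c(F)c1F.[CH3:1][Br:7]>>C[S@+:5](Cc1c(F)c(F)c(F)c(F)c1F)[CH3:1].[Br-:7]`. S5-C1 forms and C1-Br7 breaks; the ring and the methylene group stay as they are. Both molecules on the left are neutral, while the right side holds a cation with its charge on S5 and a bromide anion. As drawn, from left to right, this step is a bimolecular alkylation of a sulfide by an alkyl halide to a sulfonium salt.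

Before any calculation, what would one expect from these structures? The forecaster reasoned that the methyl carbon would be an accommodating target. It thought that bromide would leave readily. The forecaster argued that the fluorinated ring would draw electron density away from the sulfur lone pair. The forecaster expected a barrier somewhat above that of a simple dialkyl sulfide. For the overall step, the forecaster reasoned that pulling a cation and an anion apart would cost energy. It assumed that the continuum might recover that cost only in part. The forecaster expected a reaction energy close to thermoneutral and leaning slightly uphill.

Now to your question. One saddle point can be quoted in several correct ways, so we need a convention first. What follows is electronic energy at ωB97M-V/def2-TZVP on geometries from B3LYP-D3(BJ)/ma-def2-SVP (with p functions on hydrogen) in a conductor-like polarizable continuum model of acetonitrile wherever nothing else is named, with each barrier counted from the separated molecules; the geometries were optimised in that medium too. On that footing the calculation finds a barrier of 17.6 kcal/mol in electronic energy above the separated molecules at ωB97M-V/def2-TZVP//B3LYP-D3(BJ)/ma-def2-SVP (with p functions on hydrogen) in a conductor-like polarizable continuum model of acetonitrile. For the height of the climb, the blind forecast of 23.0 kcal/mol for the barrier in electronic energy above the separated molecules at ωB97M-V/def2-TZVP//B3LYP-D3(BJ)/ma-def2-SVP (with p functions on hydrogen) in a conductor-like polarizable continuum model of acetonitrile came out 5.4 kcal/mol too high.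

Next, walk through the kinds of energy one at a time, keeping the saddle point and the starting molecules fixed. With the zero-point term included, the figure is a barrier of 18.2 kcal/mol in electronic energy with zero-point energy above the separated molecules at ωB97M-V/def2-TZVP//B3LYP-D3(BJ)/ma-def2-SVP (with p functions on hydrogen) in a conductor-like polarizable continuum model of acetonitrile. The enthalpy of activation is the energy needed to reach the saddle point from the start at constant pressure, with the vibrational and thermal energy of the molecules counted in. That quantity comes to a barrier of 18.1 kcal/mol in enthalpy above the separated molecules at ωB97M-V/def2-TZVP//B3LYP-D3(BJ)/ma-def2-SVP (with p functions on hydrogen) in a conductor-like polarizable continuum model of acetonitrile. Free energy is the next stop, where the climb stands at a barrier of 28.6 kcal/mol in free energy (harmonic, 1 atm) above the separated molecules at ωB97M-V/def2-TZVP//B3LYP-D3(BJ)/ma-def2-SVP (with p functions on hydrogen) in a conductor-like polarizable continuum model of acetonitrile. The treatment of low modes is a choice within that kind, and it brings a barrier of 29.7 kcal/mol in free energy (low modes after Grimme, 1 atm) above the separated molecules at ωB97M-V/def2-TZVP//B3LYP-D3(BJ)/ma-def2-SVP (with p functions on hydrogen) in a conductor-like polarizable continuum model of acetonitrile. The standard state comes last, and the two treatments then give a barrier of 26.7 kcal/mol in free energy (harmonic, 1 M) above the separated molecules at ωB97M-V/def2-TZVP//B3LYP-D3(BJ)/ma-def2-SVP (with p functions on hydrogen) in a conductor-like polarizable continuum model of acetonitrile and a barrier of 27.8 kcal/mol in free energy (low modes after Grimme, 1 M) above the separated molecules at ωB97M-V/def2-TZVP//B3LYP-D3(BJ)/ma-def2-SVP (with p functions on hydrogen) in a conductor-like polarizable continuum model of acetonitrile. Each of these is a correct answer, provided its kind of energy is named with it.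

The other thing to settle is the starting point of the count. So far every barrier began from the separated molecules. The path itself begins at its own minimum at the reactant end, the complex of the two partners. From that complex the calculation yields a barrier of 21.7 kcal/mol in electronic energy above the complex of the two partners at ωB97M-V/def2-TZVP//B3LYP-D3(BJ)/ma-def2-SVP (with p functions on hydrogen) in a conductor-like polarizable continuum model of acetonitrile. Enthalpy from the same zero comes to a barrier of 20.9 kcal/mol in enthalpy above the complex of the two partners at ωB97M-V/def2-TZVP//B3LYP-D3(BJ)/ma-def2-SVP (with p functions on hydrogen) in a conductor-like polarizable continuum model of acetonitrile. Free energy from there stands at a barrier of 22.2 kcal/mol in free energy (low modes after Grimme, 1 atm) above the complex of the two partners at ωB97M-V/def2-TZVP//B3LYP-D3(BJ)/ma-def2-SVP (with p functions on hydrogen) in a conductor-like polarizable continuum model of acetonitrile. The change of standard state gives a barrier of 22.2 kcal/mol in free energy (low modes after Grimme, 1 M) above the complex of the two partners at ωB97M-V/def2-TZVP//B3LYP-D3(BJ)/ma-def2-SVP (with p functions on hydrogen) in a conductor-like polarizable continuum model of acetonitrile.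

That leaves the question of where the step leads. The step shows a reaction energy of -7.7 kcal/mol in electronic energy between the minima at the two ends of the path at ωB97M-V/def2-TZVP//B3LYP-D3(BJ)/ma-def2-SVP (with p functions on hydrogen) in a conductor-like polarizable continuum model of acetonitrile. It also shows a reaction energy of -4.4 kcal/mol in electronic energy between the separate, relaxed molecules of the two sides at ωB97M-V/def2-TZVP//B3LYP-D3(BJ)/ma-def2-SVP (with p functions on hydrogen) in a conductor-like polarizable continuum model of acetonitrile. The blind forecast of 1.0 kcal/mol for the reaction energy in electronic energy between the separate, relaxed molecules of the two sides at ωB97M-V/def2-TZVP//B3LYP-D3(BJ)/ma-def2-SVP (with p functions on hydrogen) in a conductor-like polarizable continuum model of acetonitrile came out 5.4 kcal/mol too high.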